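`C/[N:2]=[N+:6](\C)[N-:8]c1c(F)c(F)c(F)c(F)c1F.Br[C:7]#[CH:4]`

The ring of atoms in which the bonds change counts five members at the saddle point, N2, N6, N8, C4 and C7, in the reaction drawn as `C/[N:2]=[N+:6](\C)[N-:8]c1c(F)c(F)c(F)c(F)c1F.Br[C:7]#[CH:4]>>C[N:2]1[N:6](C)[N:8](c2c(F)c(F)c(F)c(F)c2F)[CH:4]=[C:7]1Br`. As drawn, from left to right, this step is a 1,3-dipolar cycloaddition of an azimine to an alkyne.

The azimine `C/[N:2]=[N+:6](\C)[N-:8]c1c(F)c(F)c(F)c(F)c1F` is an open chain of three nitrogen atoms, N2, N6 and N8, in that order. N2 carries a methyl group and is joined to N6 by a double bond. N6, in the middle of the chain, carries the second methyl group and the formal positive charge. N8 carries the formal negative charge and a pentafluorophenyl group. That group is bonded to N8 through one ring carbon, and each of the five remaining ring carbons carries a fluorine atom. Two of these fluorines stand on the ring carbons next to the carbon bonded to N8. The alkyne `[CH:4]#[C:7]Br` has two carbon atoms joined by a triple bond: C7 carries a bromine atom and C4 carries a hydrogen atom.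

Two bonds form in this step, and each joins an outer nitrogen of the chain to one carbon of the alkyne. N2-C7 forms between the methyl-bearing end of the chain and the bromine-bearing carbon. N8-C4 forms between the aryl-bearing end of the chain and the hydrogen-bearing carbon. N2-N6 drops to a single bond. C7-C4, drawn triple in the alkyne, is drawn double in the product. No bond is drawn as breaking, and every atom of the two reactants is present in the product `CN1C(Br)=CN(c2c(F)c(F)c(F)c(F)c2F)N1C`.

That product is a ring of five atoms, with three nitrogens in a row and two carbons. Each nitrogen of the ring carries one substituent: a methyl group on N2, a methyl group on N6 and the pentafluorophenyl group on N8. The bromine atom stays on C7, next to the methyl-bearing N2, and the hydrogen atom stays on C4, next to the aryl-bearing N8. The formal charges of the azimine are absent from the product as drawn.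

At B3LYP-D3(BJ)/def2-SVP in the gas phase: electronic energies, counted from the complex of the two partners; a bond's progress is the share made of its change in Wiberg bond order between the path's two ends. This step's barrier is 17.3 kcal/mol and its reaction energy -49.8 kcal/mol. At the saddle point N2-C7 measures 2.09 Å (bond order 0.36) and N8-C4 measures 2.25 Å (bond order 0.29). The 158 steps of its class, computed alike, have a median of 30% for how far the two forming bonds have come at the saddle point, and eight of ten lie between 28% and 32%; here it is 31% on the mean: this step lies at the upper edge of that span, within a point of its end. Cut in two at their median reaction energy, -51.5 kcal/mol, these steps stand so: the more downhill half has its saddle points at a median of 29%, the other half at 30%: within a point of each other: in this class the two halves do not part; this step is of the less downhill half. Its class beside two others computed alike, in the order of their median reaction energies; each gives that median and the median of how far the bonds have come at the saddle points: this step's own class, 158 steps: -51.5 kcal/mol, 30%; 142 steps of the kind a loss of carbon dioxide from a beta-lactone ([2+2] cycloreversion to an alkene): -14.7 kcal/mol, 59%; 632 steps of the kind an electrocyclic ring opening of a cyclobutenone to a vinylketene: -1.5 kcal/mol, 59%. In this step's class the bonds have come within 2 points of the class's median in eight of ten or more of the steps: so much to allow for on a next step of the class.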